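Two bonds have to be made in `C/[N+:2]([CH2-:1])=[CH:5]/[C:4](C)=O.c1coc(C[C:9]#[CH:6])n1>>C[N:2]1[CH2:1][CH:6]=[C:9](Cc2ncco2)[C@@H:5]1[C:4](C)=O`: C5-C9 and C1-C6, and none is drawn as breaking. As drawn, from left to right, this step is a 1,3-dipolar cycloaddition of an azomethine ylide to an alkyne. One partner, `[CH2-:1]/[N+:2](C)=[CH:5]\[C:4](C)=O`, has a methylene end at C1 with the formal negative charge; N2 next to it carries the formal positive charge and a methyl group, and is drawn double-bonded to C5. C5 in turn bears the acetyl group, whose carbonyl carbon is C4. The other partner, `[CH:6]#[C:9]Cc1ncco1`, is a terminal alkyne: C6 is the end carbon, and C9 is the inner carbon, which holds a methylene linker to the oxazole ring. C1 and C5 are the two ends of the three-atom unit C1, N2, C5, and C6 and C9 are the two alkyne carbons, so the new bonds bridge one unit to the other. C9-C6, a triple bond in the alkyne, drops to a double bond, and C5-N2, a double bond in the ylide, drops to a single bond. The oxazole ring and the acetyl group take no part in the bonds that are drawn as forming. The drawn product, `CC(=O)[C@H]1C(Cc2ncco2)=CCN1C`, holds, beside the oxazole ring, a new five-membered ring with one nitrogen.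

For the numbers that come, the level is B3LYP-D3(BJ)/def2-SVP in the gas phase, the energies are given in electronic energy and a barrier is counted from the complex of the two partners, unless something else is named. By bond order is meant the Wiberg bond order in the IAO basis, by charge the IAO charge. The atoms to watch are C5 and C9, and C1 and C6, the pairs that the new bonds join. 1% into the stretch of the path in which the bonds change, the electronic energy at B3LYP-D3(BJ)/def2-SVP in the gas phase stands at 3.7 kcal/mol above the complex of the two partners; C5-C9 is 2.83 Å long (bond order 0.05), C1-C6 is 2.64 Å long (0.08).

Where does the transition state lie? The transition state is reached at 28% of the stretch of the path in which the bonds change. How high is that saddle point? The calculation gives a 7.9 kcal/mol barrier above the complex of the two partners, in electronic energy at B3LYP-D3(BJ)/def2-SVP in the gas phase, set beside a 10.0 kcal/mol barrier above the complex of the two partners, in electronic energy at ωB97M-V/def2-TZVP//B3LYP-D3(BJ)/def2-SVP in the gas phase. How far have the forming bonds come there? At the transition state the two forming bonds stand, on average, at 23% of their change in bond order; under 40% counts as early and over 60% as late, so it is early; the per cent of the stretch measures something else, the place on the way. In shape the transition state is s-cis, its non-reacting carbonyl group on C5 having its oxygen on the same side of its bond to C5 as the double bond C5-N2. The path has a single stage.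

The pairs C5 and C9, C1 and C6 are again the place to look. 50% into the stretch of the path in which the bonds change, the electronic energy at B3LYP-D3(BJ)/def2-SVP in the gas phase stands at 0.1 kcal/mol below the complex of the two partners; C5-C9 is 2.34 Å long (bond order 0.42), C1-C6 is 1.93 Å long (0.67). The path goes on beyond the point at 50% of that stretch: the energy there is still 62.4 kcal/mol above the minimum at the product end of the path. The calculation finds a -62.5 kcal/mol reaction energy between the minima at the two ends of the path, in electronic energy at B3LYP-D3(BJ)/def2-SVP in the gas phase.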